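Lactone pair, notes for later. Start with the drawing. The starting molecule is `C[C@@H]1C=C(C2CC2)CC(=O)O1`, a six-membered unsaturated lactone with one methyl group and one cyclopropyl group on the ring. Labelled, that is `C[C@@H:1]1[CH:2]=[C:3](C2CC2)[CH2:9][C:6](=O)[O:8]1`. The methyl group sits on C1, and C1 is bonded to the ring oxygen O8. C1 is also joined to C2, and C2 carries the ring double bond to C3. The cyclopropyl group sits on C3. C3 is bonded to the methylene carbon C9, C9 to the carbonyl carbon C6, and C6 back to O8, which closes the ring. The second path starts from `C[C@H:1]1[CH:2]=[C:3](C2CC2)[CH2:9][C:6](=O)[O:8]1`, the mirror image, with the opposite configuration at C1 and nothing else changed. The hand drawn is arbitrary: either enantiomer can take either path.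

What has to happen can be read off the two sides. Carbon dioxide leaves with C6 and O8 in it, and a diene stays behind. Two bonds break: C9-C6 and C1-O8. C9-C3 and C2-C1 rise to double bonds, C3-C2 drops to a single bond, and O8-C6 rises to a double bond in the carbon dioxide.

Both paths change the same bonds, and each goes by the name of the diene it leaves. The Z-alkene path is `C[C@@H:1]1[CH:2]=[C:3](C2CC2)[CH2:9][C:6](=O)[O:8]1>>C/[CH:1]=[CH:2]\[C:3](C1CC1)=[CH2:9].O=[C:6]=[O:8]`, and the E-alkene path is `C[C@H:1]1[CH:2]=[C:3](C2CC2)[CH2:9][C:6](=O)[O:8]1>>C/[CH:1]=[CH:2]/[C:3](C1CC1)=[CH2:9].O=[C:6]=[O:8]`. Note to self: the atom labels mean the same thing on both paths. The difference lies at the new C2-C1 double bond: on the Z-alkene path the methyl group and C3 stand cis across it, on the E-alkene path trans.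

The forecaster reasoned that the whole difference would lie in the transition states. The forecaster pictured the methyl group on C1 pointing outward on the E-alkene path and tucked inward over the ring on the Z-alkene path. An inward methyl group should meet the hydrogens on C9 and the departing carbonyl fragment. It should also stand cis to the substituted C3 in the forming diene. The forecaster judged that both contacts would add to the barrier on the Z-alkene path. The forecaster expected that the E-alkene path would have the lower barrier. The forecaster guessed the gap at roughly the cost of one cis interaction plus the contact at the transition state.

What follows is electronic energy at ωB97M-V/def2-TZVP on geometries from B3LYP-D3(BJ)/def2-SVP in the gas phase wherever nothing else is named, with each barrier counted from the reactant at its lowest located minimum. The blind forecast that the E-alkene path would have the lower barrier holds: the barrier in electronic energy above the reactant at its lowest located minimum at ωB97M-V/def2-TZVP//B3LYP-D3(BJ)/def2-SVP in the gas phase on the Z-alkene path, 44.6 kcal/mol, is higher than that on the E-alkene path, 36.1 kcal/mol. On the size of the gap, the blind forecast of 3.0 kcal/mol for the gap by which the E-alkene path would lie below the other, both barriers taken in electronic energy above the reactant at its lowest located minimum at ωB97M-V/def2-TZVP//B3LYP-D3(BJ)/def2-SVP in the gas phase, came out 5.5 kcal/mol too small. The E-alkene path is favoured over the Z-alkene path, of the paths computed, and the barrier in electronic energy above the reactant at its lowest located minimum at ωB97M-V/def2-TZVP//B3LYP-D3(BJ)/def2-SVP in the gas phase of the E-alkene path lies 8.5 kcal/mol below that of the Z-alkene path.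

Now the saddle points. Two things to pin down on each path: how far the two breaking bonds have stretched, and which of the pair has moved on the most. For any word on how far a bond has changed, bond orders are Wiberg bond orders in the IAO basis, at B3LYP-D3(BJ)/def2-SVP.

The Z-alkene path reaches its saddle point with 1.71 Å for C9-C6 and 2.31 Å for C1-O8 at the Z-alkene transition state. At the Z-alkene transition state, C1-O8 is further along than C9-C6. Over on the E-alkene path, the saddle point has 1.69 Å for C9-C6 and 2.27 Å for C1-O8 at the E-alkene transition state, and C1-O8 is further along than C9-C6 at the E-alkene transition state. As for the place of the saddle point along each path, the transition state is central in both paths.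

Next, the two saddle points side by side, one bond at a time, starting from the carbon-oxygen bond. Here C1-O8 at the E-alkene transition state, 2.27 Å, is shorter than that bond at the Z-alkene transition state, 2.31 Å. The carbon-carbon bond and the overall progress come next. The two paths are about the same in the C9-C6 distance, the mean share of their change in bond order that the two breaking bonds have made and the synchronicity, all at the transition state.

Leaving the saddle points for the separated products, the reaction energy in electronic energy between the separate, relaxed molecules of the two sides at ωB97M-V/def2-TZVP//B3LYP-D3(BJ)/def2-SVP in the gas phase on the Z-alkene path, 8.0 kcal/mol, is higher than that on the E-alkene path, 4.3 kcal/mol. Finally, back to the barriers: the barrier in electronic energy above the reactant at its lowest located minimum at B3LYP-D3(BJ)/def2-SVP in the gas phase on the E-alkene path, 30.5 kcal/mol, is lower than that on the Z-alkene path, 38.5 kcal/mol.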